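`C=CC[N+:3](=[CH2:9])[O-:2].C1[CH:8]=[CH:1]1`

The bonds to make are C9-C8 and O2-C1, read off `C=CC[N+:3](=[CH2:9])[O-:2].C1[CH:8]=[CH:1]1>>C=CC[N:3]1[CH2:9][C@@H:8]2C[C@@H:1]2[O:2]1`. As drawn, from left to right, this step is a 1,3-dipolar cycloaddition of a nitrone to an alkene. On the left, `C=CC[N+:3](=[CH2:9])[O-:2]` is the nitrone: N3 carries a formal plus charge and an allyl group, has a double bond to the methylene carbon C9, and has a single bond to O2, which carries the formal minus charge. Its partner `[CH:1]1=[CH:8]C1` is cyclopropene, a three-membered ring whose double bond joins C8 and C1, each with one hydrogen, and whose third ring atom is a methylene carbon. On the right, `C=CC[N:3]1[CH2:9][C@@H:8]2C[C@@H:1]2[O:2]1` is a neutral bicycle. Its five-membered ring runs N3, C9, C8, C1, O2 and shares C8-C1 with a cyclopropane ring. No drawn bond is gone outright: C9-N3 drops to a single bond, and C8-C1 drops to a single bond. C8 and C1 are stereocentres in the product. The two levels differ in how the energy is computed, not in the structures: the geometries are those of B3LYP-D3(BJ)/def2-SVP; each reaction energy is taken between the separate, relaxed molecules of the two sides; all energies are electronic energies in the gas phase. At B3LYP-D3(BJ)/def2-SVP this step's reaction energy is -56.8 kcal/mol; at B3LYP-D3(BJ)/def2-TZVP it is -50.2 kcal/mol; that is a shift of +6.6 kcal/mol. Among the 482 steps counted for this class, the same change of level shifts the reaction energy by +7.3 kcal/mol in the median, by +6.2 kcal/mol to +8.4 kcal/mol in eight of ten; this step is among those counted and lies inside that span. Given a further step of the class, the class's rule gives that step's reaction energy at B3LYP-D3(BJ)/def2-TZVP as the one at B3LYP-D3(BJ)/def2-SVP plus 7.3 kcal/mol, allowing 1.1 kcal/mol, that span's farthest reach from its median; the margin tells how well the one level can stand in for the other in this class, not how accurate either is. On this step: -56.8 kcal/mol plus 7.3 kcal/mol gives -49.5 kcal/mol; at B3LYP-D3(BJ)/def2-TZVP the calculation gives -50.2 kcal/mol; the two values lie 0.7 kcal/mol apart, inside the margin.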